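In `COc1ccccc1[S@@:4](=O)[O:9][CH2:8][CH:1]=[CH2:7]>>COc1ccccc1[S@:4](=O)([CH2:7][CH:1]=[CH2:8])=[O:9]`, what has to happen at C7-S4 and C8-O9?

As drawn, from left to right, this step is a [2,3] rearrangement of an allyl sulfinate to an allyl sulfone.

C7-S4 is the bond to be made, and C8-O9 is the bond to be broken. In the reactant, the sulfur S4 has three partners as drawn: a doubly bonded oxygen, an aryl ring and O9, held by a single bond. The aryl ring is a benzene ring with a methoxy group on the carbon next to the one bonded to S4. S4 is drawn with a defined configuration. O9 carries the allyl chain at C8, a methylene carbon. C8 is joined to C1, a carbon with one hydrogen, and C1 is doubly bonded to C7, the methylene end of the chain. On the product side, O9-S4 rises to a double bond, C7-C1 drops to a single bond and C1-C8 rises to a double bond. S4 there has four partners: two doubly bonded oxygens, the aryl ring and C7. At the saddle point, the reacting atoms S4, O9, C8, C1 and C7 form a ring of five atoms.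

No structure was relaxed in a solvent model: each such model acts on the gas-phase geometries as they are; every barrier is taken from the reactant at its lowest located minimum; the barriers told here are electronic energies, all at B3LYP-D3(BJ)/def2-SVP. This step's barrier is 34.9 kcal/mol in the gas phase and 33.6 kcal/mol in a conductor-like polarizable continuum model of toluene: the change of medium shifts the barrier by -1.3 kcal/mol. With 96 steps of this class counted, the shift of the barrier has -1.7 kcal/mol as its median and -2.4 kcal/mol to -1.4 kcal/mol as the span of eight in ten; this step, itself counted, lies above that span. Where a further step of this class comes in, its barrier in the gas phase less 1.7 kcal/mol stands for the one in the conductor-like model of toluene, in most cases within 0.7 kcal/mol, the span's greatest distance from the median; the margin is as wide as the shift scatters in the class and says nothing of a model's accuracy. For the step at hand, 34.9 kcal/mol less 1.7 kcal/mol gives 33.2 kcal/mol, beside 33.6 kcal/mol computed in the conductor-like model of toluene, and that leaves 0.4 kcal/mol, inside the margin; the barrier in the gas phase, left as it is, lies 1.3 kcal/mol from the value computed in the conductor-like model of toluene; the margin goes by the span's longer side, so a step past the end that lies nearer the median may still be inside it.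

How often such an estimate holds was counted on some computed cases of the class; for further cases it may hold less often.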